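Reading this as a synthetic chemist, I start with what the forecaster had on the desk: two drawings and the list of bonds that change. From these it could see which atoms are joined to which. It could not see a single energy, distance or charge. The step as drawn is `CCOC[C:4]#[CH:2].C[S:6][OH:5]>>CCOC[C:4](=[CH2:2])[S@@:6](C)=[O:5]`. As drawn, from left to right, this step is a syn addition of a sulfenic acid to an alkyne over five centres, giving the vinyl sulfoxide. Partner A is `[CH:2]#[C:4]COCC`, which bears C2 and C4, and partner B is `C[S:6][OH:5]`, which bears O5, S6 and H5.

Read the left side first. In partner A, C2 is the end carbon of the triple bond and still carries its own hydrogen, and C4 is the inner carbon, which carries the methylene group of the ether chain. In partner B, a methyl group stands on S6, S6 is joined to O5, and O5 carries H5. Now read across the arrow. H5 leaves O5 and ends up on C2, and S6 ends up on C4. Two bonds form, C2-H5 and C4-S6, and one breaks, O5-H5. In the drawn product the sulfur and its oxygen are doubly bound, the methyl group stays on S6, and C2 and C4 are joined by a double bond. All of this stands in the drawing. How high the climb is, and where the atoms stand at the top of it, does not.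

The forecaster judged that the step would release energy, and it reasoned that this should lower the barrier. It thought the moving hydrogen would have to cross an awkward cyclic geometry. It reasoned that the alkyne would have to give up part of its triple-bond character before the new bonds paid that back. The forecaster inferred its figure for the barrier from these two opposing pulls. The forecaster pictured the new carbon-sulfur bond as still stretched at the transition state, with the hydrogen in flight. It concluded that the transition state would lie near the middle of the path.

Now for what the calculation gives, starting with the energies, which no drawing holds. The level is ωB97X-D/def2-SVP//B3LYP-D3(BJ)/def2-SVP in the gas phase and the energies are given in electronic energy, unless something else is named; a barrier is counted from the separated molecules. Over the whole step the calculation gives a reaction energy of -28.5 kcal/mol in electronic energy between the separate, relaxed molecules of the two sides at ωB97X-D/def2-SVP//B3LYP-D3(BJ)/def2-SVP in the gas phase. The price of reaching the top comes in two parts: the bending of each partner, and what the bent partners give back to each other. The electronic distortion energy of partner A at B3LYP-D3(BJ)/def2-SVP in the gas phase, 19.6 kcal/mol, and that of partner B, 20.0 kcal/mol, are about the same. What comes back is an electronic interaction energy of -32.1 kcal/mol between the two distorted partners at the transition state at B3LYP-D3(BJ)/def2-SVP in the gas phase. The 19.6 kcal/mol of electronic energy to distort partner A, the 20.0 kcal/mol of electronic energy to distort partner B and the electronic interaction energy of -32.1 kcal/mol between them add up to the barrier of 7.5 kcal/mol in electronic energy above the separated molecules at B3LYP-D3(BJ)/def2-SVP in the gas phase. The main figure for the climb is a barrier in electronic energy above the separated molecules at ωB97X-D/def2-SVP//B3LYP-D3(BJ)/def2-SVP in the gas phase that comes to 12.7 kcal/mol. The blind forecast of 25.0 kcal/mol for the barrier in electronic energy above the separated molecules at ωB97X-D/def2-SVP//B3LYP-D3(BJ)/def2-SVP in the gas phase lies 12.3 kcal/mol over the calculated value.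

Next comes the geometry at the top of the path. The structure there has a single imaginary frequency of 946i cm-1. Of the stretching of the three forming and breaking bonds in the imaginary mode, C2-H5 makes up 53%, and of the stretching of the three forming and breaking bonds in the imaginary mode, O5-H5 makes up 46%. Of the stretching of the three forming and breaking bonds in the imaginary mode, C4-S6 makes up 1%. For the hydrogen landing on carbon, the path ends with a C2-H5 distance of 1.09 Å at the product end of the path and passes through a C2-H5 distance of 1.44 Å at the transition state. The forecast of 1.55 Å for C2-H5 is 0.11 Å longer than the calculated value. For the new carbon-sulfur bond the pair of values is a C4-S6 distance of 1.83 Å at the product end of the path and a C4-S6 distance of 2.38 Å at the transition state. The forecast of 2.35 Å for C4-S6 is 0.03 Å shorter than the calculated value and counts as a hit. The bond that breaks runs from an O5-H5 distance of 0.98 Å at the reactant end of the path to an O5-H5 distance of 1.17 Å at the transition state.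

Lengths say where the atoms stand. Charges are IAO charges and bond orders are Wiberg bond orders in the IAO basis, at B3LYP-D3(BJ)/def2-SVP. With that measure one can ask how much of each bond is present at the top. The bond order of C2-H5 at the transition state, 0.37, and that of C4-S6, 0.38, are about the same. Beside them stand O5-H5 with a bond order of 0.51 at the transition state and C2-C4 with a bond order of 2.35.

A chemist also wants to see where the charge goes, atom by atom, from the reactant end to the top. S6 carries a charge of 0.32 e on S6 at the reactant end of the path, then a charge of 0.62 e on S6 at the transition state. C2 carries a charge of -0.25 e on C2 at the reactant end of the path, then a charge of -0.36 e on C2 at the transition state. The moving hydrogen, H5, carries a charge of 0.34 e on H5 at the reactant end of the path, then a charge of 0.26 e on H5 at the transition state.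

That leaves the look of the path as a whole. Along the path the bonds change in one stage, and along the path O5-H5 and C2-H5 change together. At the transition state, O5-H5 and C2-H5 are about equally far along. Bond by bond, C2-H5 stands at 38% of its change in bond order at the transition state, C4-S6 stands at 44% of its change in bond order and O5-H5 stands at 40% of its change in bond order. On average the three forming and breaking bonds stand at 41% of their change in bond order. The blind forecast that the transition state would be central holds: the saddle point is central.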